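What happens when this sulfide meets this bromide, and how high is the climb on the way?

Look at what sits on the reacting atoms. In `COCC[S:6]C`, S6 carries a methyl group and a chain of two carbons that ends in a methoxy group. In `C[CH:5](C)[Br:4]`, C5 carries two methyl groups, one hydrogen and Br4. Now put the two sides of the step next to each other: `COCC[S:6]C.C[CH:5](C)[Br:4]>>COCC[S@@+:6](C)[CH:5](C)C.[Br-:4]`. The step drawn here, read from left to right, is a bimolecular alkylation of a sulfide by an alkyl halide to a sulfonium salt. Read the labels across the arrow and you see two changes in the same step: S6-C5 forms and C5-Br4 breaks. On the right, S6 has three carbon neighbours and a positive formal charge, and Br4 stands alone as an anion.

Before any number, hear what a forecaster who saw only these structures expected. The forecaster reasoned that S6 would attack C5 from the side opposite Br4 and that the path would run in one stage, with no intermediate plateau. It reasoned that C5-Br4 would change before S6-C5, since a weak, polarizable bond to a good leaving group should loosen readily. The forecaster judged that the transition state would be central, since the ion pair should be stabilised by the surrounding continuum. The forecaster thought that a neutral sulfur would attack a secondary carbon with some reluctance, and it guessed a figure for the barrier.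

Now let us follow the atoms along the path, one place at a time. What follows is electronic energy at B3LYP-D3(BJ)/ma-def2-SVP (with p functions on hydrogen) in a conductor-like polarizable continuum model of acetonitrile wherever nothing else is named, with each barrier counted from the complex of the two partners; the geometries were optimised in that medium too. By bond order is meant the Wiberg bond order in the IAO basis. Hold S6-C5 and C5-Br4 in view: 3% into the stretch of the path in which the bonds change, the electronic energy at B3LYP-D3(BJ)/ma-def2-SVP (with p functions on hydrogen) in a conductor-like polarizable continuum model of acetonitrile stands at 5.4 kcal/mol above the complex of the two partners; S6-C5 is 3.17 Å long (bond order 0.02), C5-Br4 is 2.20 Å long (0.81).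

Where does the transition state lie? The transition state lies at 47% of the stretch of the path in which the bonds change. The blind forecast that the transition state would be central holds: judged by how far the bond changes have come at the transition state, 46% on average (under 40% early, over 60% late), the transition state is central; the per cent of the stretch says where it lies on the way, which is another measure.

Do S6-C5 and C5-Br4 change together or one after the other? C5-Br4 is half changed at 39% of the stretch of the path in which the bonds change, and S6-C5 is half changed at 61% of that stretch. The blind forecast that C5-Br4 would change before S6-C5 along the path has the numbers leaning in its favour: they put C5-Br4 ahead, though not by enough on every measure for a firm call. As for the shape of the path, the forecast that the path would run in one stage holds: along the path the bonds change in one stage.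

How high is the climb? The calculation gives a 21.6 kcal/mol barrier in electronic energy above the complex of the two partners at ωB97M-V/def2-TZVP//B3LYP-D3(BJ)/ma-def2-SVP (with p functions on hydrogen) in a conductor-like polarizable continuum model of acetonitrile. The path's own profile carries a 15.4 kcal/mol barrier in electronic energy above the complex of the two partners at B3LYP-D3(BJ)/ma-def2-SVP (with p functions on hydrogen) in a conductor-like polarizable continuum model of acetonitrile. The blind forecast of 25.0 kcal/mol for the barrier in electronic energy above the complex of the two partners at B3LYP-D3(BJ)/ma-def2-SVP (with p functions on hydrogen) in a conductor-like polarizable continuum model of acetonitrile was 9.6 kcal/mol too high.

Return to S6-C5 and C5-Br4: 100% into the stretch of the path in which the bonds change, the electronic energy at B3LYP-D3(BJ)/ma-def2-SVP (with p functions on hydrogen) in a conductor-like polarizable continuum model of acetonitrile stands at 0.5 kcal/mol below the complex of the two partners; S6-C5 is 2.04 Å long (bond order 0.84), C5-Br4 is 3.21 Å long (0.03). The point at 100% of that stretch is not the path's end: its energy stands 9.5 kcal/mol above the minimum at the product end of the path. The calculation finds a reaction energy in electronic energy between the minima at the two ends of the path at B3LYP-D3(BJ)/ma-def2-SVP (with p functions on hydrogen) in a conductor-like polarizable continuum model of acetonitrile that comes to -10.0 kcal/mol.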